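`N#C[C:3]#[N+:9][O-:7].CS[CH:1]=[CH2:6]`

Both reactions add a nitrile oxide across the double bond of methyl vinyl sulfide, `[CH2:6]=[CH:1]SC`. In the dipole, C3 is bonded to N9 and N9 to O7. In the alkene, C1 bears the sulfur and C6 is the terminal methylene carbon. Two bonds form, C3-C1 and O7-C6, and the reacting atoms close a ring of five atoms. The one change sits on C3: `N#C[C:3]#[N+:9][O-:7]` carries a cyano group there and `CCC#[N+][O-]` an ethyl group. The varied group therefore stands directly on an atom that gains a bond.

The forecaster reasoned that the sulfur lone pair would feed the double bond. It argued that the main frontier interaction would run from the filled orbital of the alkene to the empty orbital of the dipole. A cyano group on C3 should pull that empty orbital down and should make C3 a much better acceptor. An ethyl group was expected to raise the same orbital mildly. The forecaster concluded that the cyano member should have the lower barrier, and it reasoned that the strong polarity match would enlarge the gap.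

Energies are given in electronic energy at ωB97M-V/def2-TZVP//B3LYP-D3(BJ)/def2-SVP in the gas phase, unless something else is named, and a barrier is counted from the separated molecules. As for the ranking of the two members, the blind forecast that the cyano member would have the lower barrier holds: the barrier in electronic energy above the separated molecules at ωB97M-V/def2-TZVP//B3LYP-D3(BJ)/def2-SVP in the gas phase for the ethyl member, 16.0 kcal/mol, is higher than that for the cyano member, 14.5 kcal/mol. Between the two barriers, the barrier in electronic energy above the separated molecules at ωB97M-V/def2-TZVP//B3LYP-D3(BJ)/def2-SVP in the gas phase of the cyano member lies 1.5 kcal/mol below that of the ethyl member. On the size of that difference, the blind forecast of 4.5 kcal/mol for the gap by which the cyano member would lie below the other, both barriers taken in electronic energy above the separated molecules at ωB97M-V/def2-TZVP//B3LYP-D3(BJ)/def2-SVP in the gas phase, came out 3.0 kcal/mol too large.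

The varied group stands on C3, and the new bond at that atom is C3-C1; its partner at the other end of the dipole is O7-C6. The optimised saddle points have lengths of 2.23 Å for C3-C1 and 2.28 Å for O7-C6 at the transition state of the cyano member, and lengths of 2.18 Å for C3-C1 and 2.27 Å for O7-C6 at the transition state of the ethyl member. Side by side, C3-C1 at the transition state of the cyano member, 2.23 Å, is longer than that bond at the transition state of the ethyl member, 2.18 Å. For the progress of the bonds, bond orders are Wiberg bond orders in the IAO basis, at B3LYP-D3(BJ)/def2-SVP. On this measure, the two members are about the same in the O7-C6 distance, the mean share of their change in bond order that the two forming bonds have made and the synchronicity, all at the transition state. Along the reaction path, the transition state is early in both members.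

The step ends in the products `CS[C@H]1CON=C1C#N` and `CCC1=NOC[C@@H]1SC`, and the reaction energy in electronic energy between the separate, relaxed molecules of the two sides at ωB97M-V/def2-TZVP//B3LYP-D3(BJ)/def2-SVP in the gas phase for the ethyl member, -47.4 kcal/mol, is higher than that for the cyano member, -52.1 kcal/mol. A second pair of barriers closes the comparison: the barrier in electronic energy above the separated molecules at B3LYP-D3(BJ)/def2-SVP in the gas phase for the ethyl member, 11.1 kcal/mol, and that for the cyano member, 10.5 kcal/mol, are about the same.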